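`F[C:6]F.COC[C:4]1=[CH:7]CCC1`

Two fluorine atoms sit on C6, a methoxymethyl group sits on C4, and one hydrogen sits on C7 in the step `F[C:6]F.COC[C:4]1=[CH:7]CCC1>>COC[C@:4]12CCC[C@H:7]1[C:6]2(F)F`. As drawn, from left to right, this step is an addition of a singlet carbene to an alkene (cyclopropanation).

What is each molecule? On the left, `F[C:6]F` is difluorocarbene: C6 carries its two fluorine atoms and has no other neighbour. Its partner `COC[C:4]1=[CH:7]CCC1` is a cyclopentene, a ring of five carbons that holds the double bond C4-C7. On the right, `COC[C@:4]12CCC[C@H:7]1[C:6]2(F)F` is one bicyclic molecule, in which a three-membered ring of C4, C7 and C6 shares the C4-C7 edge with the five-membered ring.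

Which bonds are new, and which are gone? C6-C4 forms and C6-C7 forms. No bond is gone from the drawing, and C4-C7 drops to a single bond.

What sits at these atoms on the product side? C6 has C4 and C7 as its carbon neighbours. C4 has four carbon neighbours: C6, C7, a ring methylene and the methylene of the methoxymethyl group. C7 has three carbon neighbours and its hydrogen. The product is drawn with a stated configuration at C4 and at C7.

Electronic energies in the gas phase are used throughout; a reaction energy is the difference between the separate, relaxed molecules of the two sides; one set of geometries, optimised at B3LYP-D3(BJ)/def2-SVP, serves both levels. At B3LYP/def2-SVP this step's reaction energy is -52.7 kcal/mol; at B3LYP-D3(BJ)/def2-SVP it is -57.2 kcal/mol; the shift is -4.5 kcal/mol. For this class (153 counted steps), the same change of level shifts the reaction energy by -4.2 kcal/mol in the median, by -7.0 kcal/mol to -3.4 kcal/mol in eight of ten; among those counted, this step lies inside that span. Given a further step of the class, take 4.2 kcal/mol off its reaction energy at B3LYP/def2-SVP to estimate the one at B3LYP-D3(BJ)/def2-SVP, allowing 2.8 kcal/mol (how far that span reaches from its median); what the margin covers is the shift's spread among the counted steps, not the error of either level; 2.8 kcal/mol of margin on a median of 4.2 kcal/mol is more than half: what carries to a further step is the direction of the shift more than its size. Worked on this step, -52.7 kcal/mol less 4.2 kcal/mol makes -56.9 kcal/mol; the value computed at B3LYP-D3(BJ)/def2-SVP is -57.2 kcal/mol, 0.3 kcal/mol away, inside the margin; the rule aside, 4.5 kcal/mol separates the value at B3LYP/def2-SVP from the value at B3LYP-D3(BJ)/def2-SVP.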